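`C1[C@H](C(=O)O[C@H]1C[C@@](C)([OH:3])[C@H](O)COc1ccc2c(oc(=O)cc2)c1O)C.C1CCCN1c1cc[n+:6]([C:9](=O)C(C)C)cc1.C(=O)(C)[O-:5]`

How high is the barrier for this step, and how far have C9-N6 and O3-H3 changed at the saddle point: `C1[C@H](C(=O)O[C@H]1C[C@@](C)([OH:3])[C@H](O)COc1ccc2c(oc(=O)cc2)c1O)C.C1CCCN1c1cc[n+:6]([C:9](=O)C(C)C)cc1.C(=O)(C)[O-:5]>>C([C@@H](O)[C@@](C)(C[C@H]1C[C@H](C(=O)O1)C)[O:3][C:9](C(C)C)=O)Oc1ccc2c(oc(=O)cc2)c1O.[OH:5]C(C)=O.c1c(cc[n:6]c1)N1CCCC1`?

On seeing the structures, the forecaster pictured the reactants in the gas phase as a tight ion pair, with acetate bound to the cation by electrostatic attraction. The forecaster reasoned that the step would have to give up part of that attraction. It argued that the strongly donating pyrrolidino group would make the acyl group less electrophilic, but that the ring nitrogen would remain a competent leaving group. The main penalty was expected at the oxygen. The forecaster reasoned that a tertiary carbinol oxygen would have to approach a carbonyl bearing a branched isopropyl group. It thought the neighbouring secondary alcohol, the lactone-bearing chain and the aryl ether would add to that penalty. Help from acetate was expected to offset much of it, and the forecaster judged the height of the barrier from that balance.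

For the transition state, the forecaster expected C9-N6 to be clearly stretched, since the carbon should be becoming tetrahedral and the leaving group should be departing. It expected H3 to be in flight, since alkoxide character should be poorly supported unless acetate took the proton as the new bond formed. The forecaster reasoned that acetate would be a strong base in the gas phase, and it expected H3 to stand well toward O5.

Now let us turn to the calculation, one question at a time. The change drawn is an acyl transfer from an acyl pyridinium ion to an alcohol, with a carboxylate taking the proton. In the drawn reactants, O3 is the hydroxyl oxygen on a carbon that also bears a methyl group, and C9 is the carbonyl carbon of the isobutyryl group, bonded to the ring nitrogen N6. In the drawn products, O3 is bonded to C9, O5 is bonded to the former H3, and N6 carries no charge.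

Behind both energies and geometries stands a neural network potential named OrbMol v2. The potential stands in for ωB97M-V with def2-TZVPD. A small network taught on like steps at the potential's target DFT level corrected the electronic energies. Gas-phase electronic energy is meant, measured from the minimum on the reactant side; in that minimum the molecules lie together as a single complex.

Your first question was the height. The climb comes out as a 16.3 kcal/mol barrier. The blind guess of 15.0 kcal/mol for the barrier lies 1.3 kcal/mol under the calculated value. The step as a whole comes with a -8.0 kcal/mol reaction energy from start to end of the path, the products lying together as one complex. The start is one located arrangement of the partners, in one conformer, which need not be the lowest.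

Your second question concerns the bonds. Wiberg bond orders are those of GFN2-xTB.

Take C9-N6, the bond that breaks at the ring nitrogen. The optimised structures have C9-N6 at 1.45 Å at the reactant end, next to a C9-N6 distance of 1.51 Å at the transition state. The forecast of 1.80 Å for C9-N6 is 0.29 Å longer than the calculated value. This bond carries a C9-N6 bond order of 0.86.

O3-C9 is the bond that forms on the same carbon. The calculation returns an O3-C9 distance of 1.96 Å in the transition structure, beside an O3-C9 distance of 1.35 Å at the path's product end. Its saddle-point picture also holds an O3-C9 bond order of 0.34 at the saddle point.

Now look at the proton. H3-O5, the bond that forms to acetate, has an H3-O5 separation of 1.16 Å at the saddle point, beside H3-O5 measuring 0.98 Å at the product end. With it goes an H3-O5 bond order of 0.50 in the transition state. The bond that breaks at the hydroxyl group, O3-H3, has an O3-H3 bond order of 0.32. Its distances are an O3-H3 distance of 0.99 Å at the path's reactant end and an O3-H3 distance of 1.28 Å in the transition state. The guess of 1.25 Å for O3-H3 is 0.03 Å shorter than the calculated value. Zero-point energy is missing from the electronic energies, and a hydrogen moves in this step. The drawing leaves out a hydrogen bond from a hydroxyl hydrogen that stays on its atom to a carbonyl oxygen (one bond from C9), present at all three points. At the end of this path the pyridine has left the carbon; a shallow tetrahedral adduct on the way is not ruled out at the reference level.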